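What can the two structures of this step tell me before any number comes in?

Start with the groups around the reacting atoms in `C[N:1]([SiH3:7])[CH:8]=[O:9]>>C/[N:1]=[CH:8]/[O:9][SiH3:7]`.

As drawn, from left to right, this step is a 1,3-shift of a silyl group from nitrogen to oxygen.

On the left stands `C[N:1]([SiH3:7])[CH:8]=[O:9]`, a formamide. Its nitrogen N1 carries a methyl group, the silyl group through Si7, and the formyl carbon C8. That carbon holds one hydrogen and is drawn double-bonded to O9, and O9 has no other partner. On the right stands `C/[N:1]=[CH:8]/[O:9][SiH3:7]`. There N1 bears the methyl group and is drawn double-bonded to C8, while C8 holds a hydrogen and a single bond to O9. O9 carries the silyl group. The new bond on the product side is Si7-O9, and the bond that is gone is Si7-N1. In the drawing, N1-C8 rises to a double bond and C8-O9 drops to a single bond.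

Electronic energies in the gas phase are used throughout; reaction energies are differences between the reactant and the product, each at its lowest located minimum; one set of geometries, optimised at B3LYP-D3(BJ)/def2-SVP, serves both levels.

At B3LYP-D3(BJ)/def2-SVP this step's reaction energy is 5.0 kcal/mol; at ωB97M-V/def2-TZVP it is 2.6 kcal/mol: a shift of -2.4 kcal/mol.

Over 198 counted steps of this class, the same change of level shifts the reaction energy by -1.7 kcal/mol in the median, by -2.9 kcal/mol to -1.3 kcal/mol in eight of ten; among those counted, this step lies inside that span.

Given a further step of the class, the class's rule gives that step's reaction energy at ωB97M-V/def2-TZVP as the one at B3LYP-D3(BJ)/def2-SVP less 1.7 kcal/mol, allowing 1.2 kcal/mol (how far that span reaches from its median); such a margin covers the move from one level to the other and says nothing of the error left at the second.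

For this step the rule yields 5.0 kcal/mol less 1.7 kcal/mol, that is 3.3 kcal/mol; at ωB97M-V/def2-TZVP the calculation gives 2.6 kcal/mol; the two values lie 0.7 kcal/mol apart, inside the margin.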